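`C/[N:5]=[CH:4]/[C:6](C)=[CH:2]\[O:7][SiH:1](C)C>>C[N:5](/[CH:4]=[C:6](/C)[CH:2]=[O:7])[SiH:1](C)C`

`C/[N:5]=[CH:4]/[C:6](Br)=[CH:2]\[O:7][SiH:1](C)C>>C[N:5](/[CH:4]=[C:6](/Br)[CH:2]=[O:7])[SiH:1](C)C`

The two reactions drawn here belong to one class: read from left to right, each is a 1,5-shift of a silyl group from oxygen to nitrogen.

The single change between the two structures stands on C6: the methyl member carries a methyl group on that carbon, the bromo member a bromine atom. Everything else in the two reactants is drawn alike. Each reactant is an open chain of five atoms, N5, C4, C6, C2 and O7, with a methyl group on N5 and a dimethylsilyl group on O7; the silicon atom, Si1, carries one hydrogen and two methyl groups. N5-C4 is the double bond of an imine and C6-C2 a carbon-carbon double bond, and C2 bears the oxygen of a silyl enol ether. Both reactions form one new bond, N5-Si1, and break one, O7-Si1, in the same step. Along the chain, N5-C4 and C6-C2 drop to single bonds, and C4-C6 and C2-O7 rise to double bonds. C6 holds neither of the bonds to silicon: it stands at the middle of the chain, two bonds from N5 and two bonds from O7, and both of its bonds within the chain change between single and double. Each product is an aldehyde with the carbonyl at C2; C4, doubly bonded to C6, carries N5, which now holds its methyl group and the dimethylsilyl group, and the methyl group or bromine atom stays in place on C6.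

The two barriers have the same kind of zero: the reactant at its lowest located minimum; two barriers that lie 1.0 kcal/mol or less apart count as too close to call; the numbers compared are electronic energies in the gas phase; no structure is optimised anew for either level: the geometries are those of B3LYP-D3(BJ)/def2-SVP. The methyl member's barrier stands at 8.8 kcal/mol and the bromo member's at 6.0 kcal/mol at M06-2X/def2-TZVP, a gap of 2.8 kcal/mol with the bromo member as the lower. At ωB97M-V/def2-TZVP, the methyl member has a barrier of 7.5 kcal/mol and the bromo member one of 5.0 kcal/mol, a gap of 2.5 kcal/mol with the bromo member as the lower. Going from M06-2X/def2-TZVP to ωB97M-V/def2-TZVP, the barrier of the methyl member moves by -1.3 kcal/mol, that of the bromo member by -1.0 kcal/mol; the gap, the bromo member's barrier less the methyl member's, goes from -2.8 kcal/mol to -2.5 kcal/mol: a move of 0.3 kcal/mol. Across 72 counted pairs of 62 reactions in this class, a barrier's move has a median size of 1.3 kcal/mol, a gap's move one of 0.4 kcal/mol, and eight of ten gaps move by no more than 0.7 kcal/mol; the order that is called at M06-2X/def2-TZVP, in 51 pairs, stands at ωB97M-V/def2-TZVP in 50, is turned round in none and is too close to call in 1; this pair is one of those counted. For a further pair of this class, the gap at M06-2X/def2-TZVP carries over to ωB97M-V/def2-TZVP as it is, within 0.7 kcal/mol in eight cases of ten; against a gap's 0.4 kcal/mol, a barrier's own median move is 1.3 kcal/mol: twice as much or more; none of these numbers says how accurate either level is. Worked on this pair: a move of 0.3 kcal/mol, within the allowance of 0.7 kcal/mol; the order of the two holds, with the bromo member the lower at M06-2X/def2-TZVP as at ωB97M-V/def2-TZVP.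

How often such an estimate holds was counted on some computed cases of the class; for further cases it may hold less often.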